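Study note on one step: `C(=O)(C1=C(NC(=O)N[C@@H]1c1sccc1)C)OC[CH:8](C)C.C1([N:4](C(c2c1cccc2)=O)[O:3])=O>>C1(NC(=O)N[C@H](c2cccs2)C=1C(=O)OC[C:8](C)C)C.C1([N:4]([OH:3])C(=O)c2ccccc21)=O`.

The forecaster's first thought was that the oxygen radical O3 should pull H8 off the tertiary carbon C8 and leave a carbon radical there. The forecaster was shown the structures, the bonds that change, the method and the questions, but no number. In kind, the step is a hydrogen atom transfer to the phthalimide N-oxyl radical. Reading the drawing myself: C8 carries two methyl groups and H8, and the ester oxygen is joined to the methylene next to C8. H8-O3 forms and C8-H8 breaks.

The forecaster judged the oxyl a radical of only moderate strength. It reasoned that the new O3-H8 bond would be fairly weak for a hydroxyl-type bond because of the adjacent imide nitrogen. It expected the C8-H8 bond to be stronger than that new bond, even with the two methyl groups helping the developing radical. The forecaster concluded that the step should be uphill. It reasoned that the ester oxygen would pull inductively on C8, and that this should add a further penalty at the saddle point. The forecaster thought the dihydropyrimidinone and thiophene rings remote from the reaction centre, and it expected some of their contacts to be lost at the transition state. That loss would raise the barrier slightly. The forecaster expected zero-point energy to pull the free energy barrier down and entropy to push it up, and it assumed that the two would roughly offset each other. The forecaster expected a somewhat late transition state because it judged the step uphill, with H8 past the midpoint and closer to O3.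

Now the calculation. For what follows, the measure is gas-phase free energy (low modes after Grimme, at 298 K and 1 atm), from the complex of both partners. The source of both geometries and energies is OrbMol v2, a neural network potential. The potential imitates ωB97M-V with def2-TZVPD. A small network taught on like steps at the potential's target DFT level adjusted the electronic energies and left the geometries unchanged.

This step has a barrier that comes to 21.3 kcal/mol. The blind guess of 17.0 kcal/mol for the barrier lies 4.3 kcal/mol under the calculated value. Next comes an energy change of 10.9 kcal/mol from one end of the path to the other, the products lying together as one complex. The barrier is counted from a single arrangement and conformer of the partners, and a lower one is not ruled out.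

Now the geometry, beginning with the oxyl's own nitrogen-oxygen bond: the calculation shows an N4-O3 separation of 1.25 Å at the path's reactant end, an N4-O3 distance of 1.32 Å at the saddle point and an N4-O3 distance of 1.36 Å at the path's product end. On the carbon side of the moving hydrogen, the optimised structures show C8-H8 of length 1.09 Å at the reactant end of the path and a C8-H8 distance of 1.33 Å at the saddle point. The forecast of 1.33 Å for C8-H8 is exactly the calculated value. On the oxygen side, the numbers to note are an H8-O3 distance of 0.98 Å at the product end of the path and an H8-O3 distance of 1.23 Å at the saddle point. The guess of 1.20 Å for H8-O3 is 0.03 Å shorter than the calculated value. The drawing leaves out a hydrogen bond from the former H8 to a carbonyl oxygen (four bonds from C8), present at the end. Thermal terms come from the potential without the correction.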